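The question is what the step `CC(=O)[CH:9]=[N+:6]=[N-:7].COC[N:1]=[CH2:3]>>COC[N:1]1[N:7]=[N:6][C@@H:9](C(C)=O)[CH2:3]1` makes of its two molecules and where it stands in its class.

In the diazo compound `CC(=O)[CH:9]=[N+:6]=[N-:7]`, C9 carries an acetyl group and one hydrogen atom next to the diazo unit of N6 and N7, where N6 bears the positive formal charge and N7 the negative one; in the imine `[CH2:3]=[N:1]COC`, N1 carries a methoxymethyl group and C3 is a methylene end.

As drawn, from left to right, this step is a 1,3-dipolar cycloaddition of a diazo compound to an imine.

The product `COC[N:1]1[CH2:3][C@H:9](C(C)=O)[N:6]=[N:7]1` is one neutral molecule built on a five-membered ring of three nitrogen atoms and two carbon atoms. Two bonds are new on the product side. C9-C3 forms between the acetyl-bearing carbon and the methylene end, and N7-N1 forms between the terminal nitrogen of the diazo unit and the imine nitrogen. Of the bonds drawn on the reactant side, none disappears: C9-N6 drops to a single bond, and C3-N1 drops to a single bond. The formal charges on N6 and N7 are gone. In the product, C9 is a stereocentre, drawn with one configuration, with the acetyl group, a hydrogen atom, N6 and C3 as its four neighbours. N1 has three single bonds, to the methoxymethyl group, to C3 and to N7.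

All energies are electronic energies in the gas phase; one set of geometries, optimised at B3LYP-D3(BJ)/def2-SVP, serves both levels; by reaction energy is meant the difference between the separate, relaxed molecules of the two sides.

At B3LYP-D3(BJ)/def2-SVP this step's reaction energy is -25.8 kcal/mol; at ωB97M-V/def2-TZVP it is -27.5 kcal/mol, a shift of -1.7 kcal/mol.

In this class, with 69 steps counted, the median shift is -2.1 kcal/mol and eight of ten fall between -3.7 kcal/mol and -1.1 kcal/mol; this step is not among those counted; it lies inside that span.

For a further step of this class, take 2.1 kcal/mol off its reaction energy at B3LYP-D3(BJ)/def2-SVP to estimate the one at ωB97M-V/def2-TZVP, with a margin of 1.6 kcal/mol, that span's farthest reach from its median; the margin is on the shift between the two levels alone, not on how accurate either level is; a margin of more than half the median (1.6 kcal/mol on 2.1 kcal/mol) leaves the sign of the shift settled in eight cases of ten and its size open between -3.7 kcal/mol and -1.1 kcal/mol: what carries over is which way, not how far.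

Applied to this step, the rule turns -25.8 kcal/mol into -27.9 kcal/mol (less 2.1 kcal/mol), where ωB97M-V/def2-TZVP gives -27.5 kcal/mol, a gap of 0.4 kcal/mol, inside the margin; if the 2.1 kcal/mol is left out, the gap comes to 1.7 kcal/mol.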